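`Cc1cc(=O)[o:1][c:9]2c1cc[c:5]([OH:6])[c:4]2-[c:7]1[c:2]([CH3:8])c2ccc(O)cc2o[c:11]1=[O:3]`

A: The moving part is the bond C4-C7, the link between two fused lactone ring systems in `Cc1cc(=O)[o:1][c:9]2c1cc[c:5]([OH:6])[c:4]2-[c:7]1[c:2]([CH3:8])c2ccc(O)cc2o[c:11]1=[O:3]`.

B: Each half is a lactone ring fused to a benzene ring, and the link runs from the benzene ring of one half to the lactone ring of the other. What kind of motion is this?

A: No bond forms or breaks: this is the passage of two joined aromatic rings through one plane. Around C4-C7, C5 bears a hydroxy group, C9 belongs to a fused ring, C2 bears a methyl group and C11 bears a carbonyl oxygen.

B: Which atoms meet on the way through?

A: Going through the plane brings C5 past C11 and C9 past C2. The group joined through C5-O6 turns along with it. A second flat form, C5 beside C2, was left out.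

B: The forecaster, shown only the drawing, called this a fully crowded biaryl and began by picturing the rings near perpendicular. It then reasoned that H6 can reach across to O3 in a hydrogen bond, which pulls the twist somewhat below a right angle. In the flat form it saw contacts endured at once, with O1 pressed against the methyl group on C2 and O6 pressed against O3. It judged the oxygen contact partly relieved, with H6 staying between the oxygens, and thought that O1, small and without hydrogen, clashes only mildly with a methyl group that can rotate and gear H8 away. It pictured the flat state bending to cope, with C4-C7 stretching, exterior angles splaying and the rings buckling. It counted the lost hydrogen bond geometry as a minor cost and settled on a high barrier, still below the worst cases with groups on every ortho position.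

A: What did the calculation give?

B: All of this is for the gas phase, in electronic energy, with barriers taken from the minimum where the turn starts. OrbMol v2, a neural network potential taught on ωB97M-V/def2-TZVPD results, gave the structures and energies; only one starting conformer was followed. The turn needs a climb of 30.0 kcal/mol to the saddle point. The forecast of 26.0 kcal/mol for the barrier was 4.0 kcal/mol too low. The two minima lie 0.0 kcal/mol apart, too little to call one the lower.

A: How does the geometry run along the path?

B: The twist about C4-C7 goes from about 55° in the form it leaves to 16° at the transition state and to about 55° in the form it reaches. The guess for the twist at the start, 74°, lay about 19° too wide. The torsion angle C5-C4-C7-C2 is 164° at the transition state.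

A: What about the contacts at the saddle point?

B: At the transition state H6···O3 is down to 1.63 Å. O1···H8 at 2.21 Å is the closest contact on its side at the transition state.

A: And the link itself, with its angle?

B: At the transition state C4-C7 comes to 1.51 Å; it is 1.49 Å in the form it leaves and 1.49 Å in the form it reaches. The angle C5-C4-C7 reads 121° at the transition state, against 123° in the form it leaves and 123° in the form it reaches.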